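The bonds to make in `C/[CH:6]=[CH:2]/[CH:1]=[CH2:3].CC1(C)CC(C)(C)[C:7]1=[S:4]>>CC1(C)CC(C)(C)[C:7]12[C@H:6](C)[CH:2]=[CH:1][CH2:3][S:4]2` are C6-C7 and C3-S4. C7, the carbon of the carbon-sulfur double bond, takes on C6, the diene carbon that carries the methyl group, and S4 takes on the methylene end C3. C7-S4 drops to a single bond, C6-C2 and C1-C3 each drop to a single bond, and C2-C1 rises to a double bond. A six-membered ring closes through C7, C6, C2, C1, C3 and S4. C7 also stays in its four-membered ring, and each ring carbon next to it carries two methyl groups. The step drawn here, read from left to right, is a hetero-Diels-Alder reaction of a diene with a thiocarbonyl compound.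

The saddle point and the minima on both sides were optimised at B3LYP-D3(BJ)/def2-SVP, and every other level here is a single-point energy on those structures. How high is the barrier at that level? What do the other levels give for this saddle point, and how far does each one stand from the level of the optimisation? Unless the sentence names something else, read every energy as electronic energy at B3LYP-D3(BJ)/def2-SVP in the gas phase and every barrier as measured from the separated molecules.

The optimised structures' own level comes to a barrier of 17.4 kcal/mol at B3LYP-D3(BJ)/def2-SVP in the gas phase, in electronic energy, above the separated molecules. Leaving out the dispersion term gives a barrier of 31.0 kcal/mol at B3LYP/def2-SVP//B3LYP-D3(BJ)/def2-SVP in the gas phase, in electronic energy, above the separated molecules. On the other basis set, the computed value is a barrier of 31.3 kcal/mol at B3LYP/6-31G(d)//B3LYP-D3(BJ)/def2-SVP in the gas phase, in electronic energy, above the separated molecules. Putting the dispersion term back on that basis set brings a barrier of 17.7 kcal/mol at B3LYP-D3(BJ)/6-31G(d)//B3LYP-D3(BJ)/def2-SVP in the gas phase, in electronic energy, above the separated molecules. A different functional with dispersion yields a barrier of 15.2 kcal/mol at PBE0-D3(BJ)/def2-SVP//B3LYP-D3(BJ)/def2-SVP in the gas phase, in electronic energy, above the separated molecules. The last level arrives at a barrier of 23.8 kcal/mol at ωB97X-D/6-311+G(d,p)//B3LYP-D3(BJ)/def2-SVP in the gas phase, in electronic energy, above the separated molecules.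

Now the energy of the whole step, product against starting materials. In the same order of levels, the values open with a reaction energy of -20.3 kcal/mol at B3LYP-D3(BJ)/def2-SVP in the gas phase, in electronic energy, between the separate, relaxed molecules of the two sides and a reaction energy of -5.0 kcal/mol at B3LYP/def2-SVP//B3LYP-D3(BJ)/def2-SVP in the gas phase, in electronic energy, between the separate, relaxed molecules of the two sides. Next come a reaction energy of -3.7 kcal/mol at B3LYP/6-31G(d)//B3LYP-D3(BJ)/def2-SVP in the gas phase, in electronic energy, between the separate, relaxed molecules of the two sides and a reaction energy of -19.0 kcal/mol at B3LYP-D3(BJ)/6-31G(d)//B3LYP-D3(BJ)/def2-SVP in the gas phase, in electronic energy, between the separate, relaxed molecules of the two sides. The remaining two are a reaction energy of -29.4 kcal/mol at PBE0-D3(BJ)/def2-SVP//B3LYP-D3(BJ)/def2-SVP in the gas phase, in electronic energy, between the separate, relaxed molecules of the two sides and a reaction energy of -22.2 kcal/mol at ωB97X-D/6-311+G(d,p)//B3LYP-D3(BJ)/def2-SVP in the gas phase, in electronic energy, between the separate, relaxed molecules of the two sides.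

How far does each barrier stand from the one at the level of the optimisation? Start with the dispersion term: at B3LYP-D3(BJ)/def2-SVP, in electronic energy, the D3(BJ) dispersion term lowers the barrier, counted from the separated molecules, by 13.6 kcal/mol. Then the other basis set, with the term left out: set against B3LYP-D3(BJ)/def2-SVP, B3LYP/6-31G(d)//B3LYP-D3(BJ)/def2-SVP raises the barrier, counted from the separated molecules, by 13.9 kcal/mol; both barriers are in electronic energy in the gas phase. With the term restored on that basis set, set against B3LYP-D3(BJ)/def2-SVP, B3LYP-D3(BJ)/6-31G(d)//B3LYP-D3(BJ)/def2-SVP moves the barrier, counted from the separated molecules, by 0.3 kcal/mol: the two values count as about the same; both barriers are in electronic energy in the gas phase. For the different functional, set against B3LYP-D3(BJ)/def2-SVP, PBE0-D3(BJ)/def2-SVP//B3LYP-D3(BJ)/def2-SVP lowers the barrier, counted from the separated molecules, by 2.2 kcal/mol; both barriers are in electronic energy in the gas phase. For the last level, set against B3LYP-D3(BJ)/def2-SVP, ωB97X-D/6-311+G(d,p)//B3LYP-D3(BJ)/def2-SVP raises the barrier, counted from the separated molecules, by 6.4 kcal/mol; both barriers are in electronic energy in the gas phase.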